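The bonds to be made and broken can be read off `CS[C:2](=[S:6])[O:8][CH2:3][CH2:4]C(=O)C(F)(F)F>>CS[C:2]([SH:6])=[O:8].O=C(C(F)(F)F)[CH:4]=[CH2:3]`: H4-S6 forms, while H4-C4 and C3-O8 break. The step drawn here, read from left to right, is a Chugaev elimination. In the reactant `CS[C:2](=[S:6])[O:8][CH2:3][CH2:4]C(=O)C(F)(F)F`, C2 carries the methylthio group, a double bond to S6 and a single bond to O8; O8 is joined to the methylene carbon C3, and C3 to C4, which bears H4 and the trifluoroacetyl group. H4 has to pass from C4 to S6. In the transition state the reacting atoms H4, S6, C2, O8, C3 and C4 form a ring of six atoms, and the carbonyl of the trifluoroacetyl group is s-cis to the forming C4-C3 double bond. Also in the same step, C4-C3 rises to a double bond, O8-C2 rises to a double bond and C2-S6 drops to a single bond. The products are `CS[C:2]([SH:6])=[O:8]`, which holds the former H4 on S6, and `O=C(C(F)(F)F)[CH:4]=[CH2:3]`.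

Several questions are now open. How high does the saddle point lie above the reactant? How far does that figure move when the same structures are taken to other levels? What does a continuum solvent do to it? And where, in energy, does the step end?

One and the same saddle point can carry several numbers, all correct. The convention comes first: the level is ωB97M-V/def2-TZVP//B3LYP-D3(BJ)/def2-SVP in the gas phase and the energies are given in electronic energy, unless something else is named; a barrier is counted from the reactant at its lowest located minimum. For this step the calculation finds a barrier in electronic energy above the reactant at its lowest located minimum at ωB97M-V/def2-TZVP//B3LYP-D3(BJ)/def2-SVP in the gas phase that comes to 38.6 kcal/mol.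

Now the level. Keeping the structures of the saddle point and of the minima on both sides as B3LYP-D3(BJ)/def2-SVP gave them, the barrier in electronic energy above the reactant at its lowest located minimum in the gas phase is 33.5 kcal/mol at B3LYP-D3(BJ)/def2-SVP, 39.5 kcal/mol at M06-2X/6-311+G(d,p), 39.8 kcal/mol at M06-2X/def2-TZVP, 38.7 kcal/mol at ωB97X-D/def2-SVP and 38.6 kcal/mol at ωB97M-V/def2-TZVP. Each of these entries can be set against the level that supplied the geometries. In electronic energy in the gas phase, the change from B3LYP-D3(BJ)/def2-SVP to M06-2X/6-311+G(d,p)//B3LYP-D3(BJ)/def2-SVP raises the barrier, counted from the reactant at its lowest located minimum, by 6.0 kcal/mol. With the other basis set of the same functional, in electronic energy in the gas phase, the change from B3LYP-D3(BJ)/def2-SVP to M06-2X/def2-TZVP//B3LYP-D3(BJ)/def2-SVP raises the barrier, counted from the reactant at its lowest located minimum, by 6.3 kcal/mol. Next, in electronic energy in the gas phase, the change from B3LYP-D3(BJ)/def2-SVP to ωB97X-D/def2-SVP//B3LYP-D3(BJ)/def2-SVP raises the barrier, counted from the reactant at its lowest located minimum, by 5.2 kcal/mol.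

Two solvents, each in two continuum models, complete the comparison. For the first solvent, going from the gas phase to a conductor-like polarizable continuum model of acetonitrile at B3LYP-D3(BJ)/def2-SVP, in electronic energy, moves the barrier, counted from the reactant at its lowest located minimum, by 0.1 kcal/mol, which counts as about the same. In the same solvent, going from the gas phase to the SMD (solvation model based on density) continuum model of acetonitrile at B3LYP-D3(BJ)/def2-SVP, in electronic energy, moves the barrier, counted from the reactant at its lowest located minimum, by 0.5 kcal/mol, which counts as about the same. With the second solvent, going from the gas phase to a conductor-like polarizable continuum model of toluene at B3LYP-D3(BJ)/def2-SVP, in electronic energy, moves the barrier, counted from the reactant at its lowest located minimum, by 0.0 kcal/mol, which counts as about the same. In that solvent, going from the gas phase to the SMD (solvation model based on density) continuum model of toluene at B3LYP-D3(BJ)/def2-SVP, in electronic energy, moves the barrier, counted from the reactant at its lowest located minimum, by 0.1 kcal/mol, which counts as about the same.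

What remains is the far end of the path, where the products stand. The step has a reaction energy in electronic energy between the minima at the two ends of the path at B3LYP-D3(BJ)/def2-SVP in the gas phase that comes to 5.6 kcal/mol. The path has a reaction energy in electronic energy between the minima at the two ends of the path at ωB97M-V/def2-TZVP//B3LYP-D3(BJ)/def2-SVP in the gas phase that comes to 6.4 kcal/mol.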